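Which bonds change in this step, and how high is its barrier? In `CCC(=O)[C:8]1=[CH:7][CH2:9][C:6](=[O:2])[C@@H:5]1C>>CCC(=O)/[C:8]([CH:7]=[CH2:9])=[CH:5]\C.[C-:6]#[O+:2]` the groups at the reacting atoms can be read off directly: C5 carries a methyl group and one hydrogen, C8 carries a propanoyl group, C7 carries one hydrogen, C9 carries two hydrogens, and C6 carries the ketone oxygen O2. As drawn, from left to right, this step is a cheletropic loss of carbon monoxide from a cyclic ketone to a diene. The reactant `CCC(=O)[C:8]1=[CH:7][CH2:9][C:6](=[O:2])[C@@H:5]1C` is a monocyclic ketone whose ring holds five carbon atoms. The ring runs C6, C5, C8, C7, C9 and closes at C6. Its carbon-carbon double bond joins C7 and C8, which places the methylene carbon C9 between C7 and the ketone carbon C6. C5, the stereocentre of the reactant, stands between C6 and C8. The propanoyl group is attached directly to the alkene carbon C8, and its own carbonyl group is absent from the bonds that change. Two bonds break, C9-C6 and C5-C6, and these are the two ring bonds at the ketone carbon. C6 and O2 thus leave as carbon monoxide, `[C-:6]#[O+:2]`, in which C6-O2 is drawn as a triple bond. In the carbon skeleton that stays behind, C9-C7 rises to a double bond, C8-C5 rises to a double bond, and C7-C8 drops to a single bond. The organic product `[CH2:9]=[CH:7]/[C:8](=[CH:5]/C)C(=O)CC` is an open-chain diene: C9 is now a terminal methylene end, and C5 is now an alkene carbon with its methyl group and hydrogen. The geometries come from B3LYP-D3(BJ)/def2-SVP; the barriers, electronic energies in the gas phase, count from the reactant at its lowest located minimum. From M06-2X/def2-TZVP to ωB97M-V/def2-TZVP this step's barrier goes from 52.4 kcal/mol to 55.1 kcal/mol: by +2.7 kcal/mol. Of its class 378 steps are computed alike: for them that move has a median of +2.4 kcal/mol, and eight of ten lie between +2.0 kcal/mol and +2.7 kcal/mol: this step lies at the upper edge of that span. The barrier at M06-2X/def2-TZVP with the class's median added came within 0.4 kcal/mol of the barrier at ωB97M-V/def2-TZVP in eight of ten or more of these steps: allow for as much on a next step of the class. This step's own sum, 54.8 kcal/mol, misses its barrier at ωB97M-V/def2-TZVP by 0.3 kcal/mol: within the allowance.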